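Fluoro member: `C[C:6]1=[C:8](F)[CH2:7][S:3](=O)(=O)[CH2:4]1>>C[C:6]([C:8](F)=[CH2:7])=[CH2:4].O=[S:3]=O`. 3-fluorophenyl member: `C[C:6]1=[C:8](c2cccc(F)c2)[CH2:7][S:3](=O)(=O)[CH2:4]1>>C[C:6]([C:8](c1cccc(F)c1)=[CH2:7])=[CH2:4].O=[S:3]=O`.

The two reactions shown share their class: either one, taken from left to right as drawn, is a cheletropic loss of sulfur dioxide from a 3-sulfolene to a diene.

The single change between the two structures is the group on C8: a fluorine atom in the fluoro member, a 3-fluorophenyl group, bound through a ring carbon, in the 3-fluorophenyl member. Note for later, the rest of the account covers both members at once. The left-hand side is one molecule, a five-membered ring with a sulfur atom that bears two oxygens. Around the ring stand C6, C8, C7, S3 and C4, with the double bond between C6 and C8 and a methyl group on C6. The right-hand side is two molecules: sulfur dioxide, which holds S3, and an open-chain diene, which holds C4, C6, C8 and C7.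

Bonds: C7-S3 breaks and C4-S3 breaks, so S3 has lost both its carbon partners. C7-C8 rises to a double bond, C6-C4 rises to a double bond, and C8-C6 drops to a single bond. No atom pair unbonded on the left-hand side is bonded on the right-hand side.

Where the group sits: on the left-hand side C8 is a ring atom of the double bond, and it is next to C7, the carbon bearing S3. On the right-hand side C8 is an inner carbon of the diene, doubly bonded to C7 and singly bonded to C6. Either way the group stands on an atom whose bonds change.

The four reaction energies are electronic energies, computed at B3LYP-D3(BJ)/def2-SVP; reactants and products keep their gas-phase structures, and the solvent model is applied to these in a single-point calculation; lower means more negative or less positive, and a lower member is named only where the two differ by more than 1.0 kcal/mol; for both members the reaction energy is taken between the separate, relaxed molecules of the two sides, right-hand side less left-hand side.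

For the reaction energy in the gas phase the calculation returns 5.1 kcal/mol for the fluoro member and 10.3 kcal/mol for the 3-fluorophenyl member: the fluoro member is lower in reaction energy by 5.2 kcal/mol.

In a conductor-like polarizable continuum model of acetonitrile the fluoro member shows a reaction energy of 8.2 kcal/mol, the 3-fluorophenyl member one of 14.4 kcal/mol: the fluoro member is lower in reaction energy by 6.2 kcal/mol.

Run the 3-fluorophenyl member's reaction forwards and the fluoro member's backwards, on paper: the energy of that exchange is the 3-fluorophenyl member's reaction energy less the fluoro member's.

As the medium changes, the fluoro member's reaction energy shifts by +3.1 kcal/mol, the 3-fluorophenyl member's by +4.1 kcal/mol; that takes the difference from +5.2 kcal/mol to +6.2 kcal/mol: a change of 1.0 kcal/mol.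

For this class the count runs over 365 pairs, which draw on 285 reactions: a reaction energy shifts by 3.2 kcal/mol in the median, a difference by 0.5 kcal/mol (sizes only); eight in ten differences change by 0.9 kcal/mol at most; for the 269 pairs that can be ranked in the gas phase, the ranking in the conductor-like model of acetonitrile is the same in 258, reversed in none and too close to call in 11; this pair is part of that count.

For a pair of the class that was not counted, take the difference as it stands in the gas phase and use that value in the conductor-like model of acetonitrile: eight pairs out of ten stay within 0.9 kcal/mol; the ranking is kept in 258 of 269 ranked pairs; for a single reaction energy the median shift is 3.2 kcal/mol, two times the difference's 0.5 kcal/mol or more; agreement between the two settings is counted; the accuracy of the continuum model is a separate matter.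

For this pair the rule is off by 1.0 kcal/mol, a miss outside the 0.9 kcal/mol that covers eight pairs in ten; the fluoro member stays the lower member, in the gas phase and in the conductor-like model of acetonitrile.

How often such an estimate holds was counted on some computed cases of the class; for further cases it may hold less often.

With the geometries unchanged, a better level, ωB97M-V/def2-TZVP, gives gas-phase reaction energies of +15.1 kcal/mol for the fluoro member and +19.4 kcal/mol for the 3-fluorophenyl member.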